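In the reaction `C[C:7]1=[CH:4][C:3](=O)[CH:9]=N1>>C[C:7]1([CH:4]=[C:3]=O)N=[CH:9]1`, a methyl group sits on C7, a carbonyl oxygen sits on C3, and C4 and C9 each carry one hydrogen. This step is one member of a class. By its class are meant the steps of two public data sets, computed anew, that share its pattern of bonds formed, broken and changed in order between the same elements.

The reactant is a five-membered ring of four carbons and one nitrogen, running C7, C4, C3, C9 and the nitrogen back to C7. As drawn, it has three double bonds: C7 to C4 and C9 to the nitrogen inside the ring, and the carbonyl on C3 outside it. The ketone carbon C3 stands between two ring neighbours, C4 on one side and C9 on the other. C7 carries the methyl group and is bonded to the ring nitrogen as well as to C4. C9 carries its hydrogen and joins C3 to the nitrogen. No other substituent stands on the ring, and the molecule bears no formal charge.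

The step opens the ring at the ketone carbon and closes a new one. C3-C9 breaks and C7-C9 forms. C3-C4 rises to a double bond. C7-C4 drops to a single bond. At the saddle point the reacting atoms C3, C4, C7 and C9 form a ring of four atoms.

The product has two new features: a three-membered ring of C7, C9 and the nitrogen, with the double bond from C9 to the nitrogen still in place, and a ketene chain on C7, in which C3 is doubly bonded to both C4 and the oxygen.

Geometries from B3LYP-D3(BJ)/def2-SVP; on them electronic energies in the gas phase, barriers from the minimum at the reactant end of the path. At B3LYP/def2-SVP this step's barrier is 73.1 kcal/mol, at B3LYP-D3(BJ)/def2-SVP 73.2 kcal/mol: a move by +0.1 kcal/mol. Over 808 steps of the class, computed alike, that change has a median of -0.4 kcal/mol; its middle eight tenths run from -1.4 kcal/mol to +0.4 kcal/mol: this step lies inside that span. A small median move, -0.4 kcal/mol: what counts on a next step of this class computed alike is the allowance, 1.0 kcal/mol around the barrier at B3LYP/def2-SVP with the median added: it held in eight of ten or more of these steps. This step's own sum, 72.7 kcal/mol, misses its barrier at B3LYP-D3(BJ)/def2-SVP by 0.5 kcal/mol: within the allowance; taken as it is, the barrier at B3LYP/def2-SVP misses that at B3LYP-D3(BJ)/def2-SVP by 0.1 kcal/mol; this step is one of the 808 steps counted.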